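I begin with the bonds to be made, and I want them drawn in front of me: `FC(F)(F)[C:4]#[N+:5][S-:1].CC[C:8](C1CC1)=[O:7]>>CC[C@@:8]1(C2CC2)[C:4](C(F)(F)F)=[N:5][S:1][O:7]1`. Here C4-C8 forms and S1-O7 forms. C8-O7 drops to a single bond. C4-N5 is drawn triple in the dipole and double in the product. Nothing breaks outright.

Now the partners. The dipole is `FC(F)(F)[C:4]#[N+:5][S-:1]`, with S1 at one end and C4 at the other. C4 carries the trifluoromethyl group. Its partner is `CC[C:8](=[O:7])C1CC1`, where C8 carries an ethyl group and a cyclopropyl group, and O7 is double-bonded to C8. The product `CC[C@:8]1(C2CC2)[O:7][S:1][N:5]=[C:4]1C(F)(F)F` holds a five-membered ring. Its atoms run O7, S1, N5, C4, C8.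

I name this the carbon to dipole carbon path. The carbon to dipole carbon path: this way round is one of two ways in which these two partners could add; calculation alone does not settle which way such partners take in an experiment.

The same two molecules can also join the other way round: `FC(F)(F)[C:4]#[N+:5][S-:1].CC[C:8](C1CC1)=[O:7]>>CC[C@:8]1(C2CC2)[S:1][N:5]=[C:4](C(F)(F)F)[O:7]1`. Now C4-O7 forms and S1-C8 forms. O7-C8 again drops to a single bond, and C4-N5 again goes from triple to double. This is the carbon to dipole sulfur path. Its product `CC[C@@:8]1(C2CC2)[O:7][C:4](C(F)(F)F)=[N:5][S:1]1` also holds a five-membered ring. Here the atoms run O7, C4, N5, S1, C8.

What do the two share? The same dipole, the same carbonyl pair, and a new ring from both. What differs is who bonds to whom. C4 takes C8 on one path and O7 on the other. S1 takes O7 on one and C8 on the other.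

That gives me three questions. How far have the new bonds come at each transition state? How high is each barrier? How do the charges on the reacting atoms compare?

I settle the terms for the bonds and charges. By bond order is meant the Wiberg bond order in the IAO basis, by charge the IAO charge, at B3LYP-D3(BJ)/def2-SVP. I take the new bonds of the one ring: C4-C8 stands at 44% of its change in bond order at the transition state of the carbon to dipole carbon path, and S1-O7 stands at 33% of its change in bond order. The other ring gets the same look: C4-O7 stands at 33% of its change in bond order at the transition state of the carbon to dipole sulfur path, and S1-C8 stands at 26% of its change in bond order.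

Now the heights. Barriers are counted from the separated molecules; unless something else is named they are given in electronic energy, in the gas phase, at ωB97M-V/def2-TZVP//B3LYP-D3(BJ)/def2-SVP. Both paths start from the same two molecules, and I set them side by side. Going from the carbon to dipole carbon path to the carbon to dipole sulfur path lowers the barrier in electronic energy above the separated molecules at ωB97M-V/def2-TZVP//B3LYP-D3(BJ)/def2-SVP in the gas phase by 10.3 kcal/mol, from 16.9 kcal/mol to 6.6 kcal/mol. That settles my verdict on the computed pair: the carbon to dipole sulfur path is favoured over the carbon to dipole carbon path, of the paths computed. A second pair of barriers sits beside these: the barrier in electronic energy above the separated molecules at B3LYP-D3(BJ)/def2-SVP in the gas phase on the carbon to dipole sulfur path, 3.7 kcal/mol, is lower than that on the carbon to dipole carbon path, 13.7 kcal/mol.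

Next I look at the two ring products. The reaction energy in electronic energy between the separate, relaxed molecules of the two sides at ωB97M-V/def2-TZVP//B3LYP-D3(BJ)/def2-SVP in the gas phase on the carbon to dipole carbon path, -30.7 kcal/mol, is higher than that on the carbon to dipole sulfur path, -43.8 kcal/mol.

Where do the saddle points stand on their paths? The transition state is early in both paths.

Then the atoms. I start with the carbon end of the dipole: the charge on C4 at the transition state of the carbon to dipole carbon path, 0.02 e, is more negative than that at the transition state of the carbon to dipole sulfur path, 0.15 e. I move to the carbonyl pair. On the carbon to dipole carbon path it carries -0.48 e on O7 at the transition state of the carbon to dipole carbon path and 0.29 e on C8. On the carbon to dipole sulfur path it carries -0.42 e on O7 at the transition state of the carbon to dipole sulfur path and 0.35 e on C8.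

That leaves S1, the end drawn with the negative charge in the dipole. The charge on S1 at the transition state of the carbon to dipole carbon path, 0.31 e, is more positive than that at the transition state of the carbon to dipole sulfur path, -0.04 e.

Does the charge on S1 at the transition state go along with the barrier here?

In this pair the lower barrier in electronic energy above the separated molecules at ωB97M-V/def2-TZVP//B3LYP-D3(BJ)/def2-SVP in the gas phase goes with the more negative charge on S1 at the transition state.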